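An ethyl group and a methyl group sit on one carbon of each molecule, and that carbon is doubly bonded to a neighbouring carbon that carries a doubly bonded oxygen: `CC[C:8](C)=[C:5]=O.CC[C:7](C)=[C:4]=O>>CC[C@@:8]1(C)[C:5](=O)[C@@:7](C)(CC)[C:4]1=O`.

As drawn, from left to right, this step is a [2+2] cycloaddition of two ketenes to a cyclobutane-1,3-dione.

What are the two molecules? They are two copies of one compound, `CCC(C)=C=O`. In one copy C8 holds the ethyl and methyl groups and C5 holds the oxygen. In the other copy C7 holds the ethyl and methyl groups and C4 holds the oxygen. No hydrogen stands on any of these four carbons.

Which bonds change? Two bonds form, and both run between the molecules. C8-C4 forms, joining the alkyl-bearing carbon of one copy to the oxygen-bearing carbon of the other. C5-C7 forms and makes the same kind of link in the opposite sense. Within the copies, C8-C5 drops to a single bond, and C7-C4 drops to a single bond. No bond breaks. Both carbon-oxygen double bonds stand as drawn on each side of the arrow, and the ethyl and methyl groups keep their connections.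

What is new in the product? The product, `CC[C@:8]1(C)[C:4](=O)[C@:7](C)(CC)[C:5]1=O`, holds a new four-membered ring of carbon atoms, in which the carbonyl carbons C5 and C4 alternate with C8 and C7. C8 and C7 each now bear four carbon neighbours: a methyl group, an ethyl group and two ring carbons. C5 and C4 each bear an oxygen and two ring carbons. The drawing marks a definite arrangement at C8 and at C7.

Counted from the separated molecules; in this class two molecules meet at the saddle point; all at B3LYP-D3(BJ)/def2-SVP in the gas phase, the geometries and harmonic frequencies too.

Vibrations keep half a quantum each even at absolute zero: the zero-point energy; its change on the way to the saddle point goes into the barrier.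

This reaction's barrier: 14.5 kcal/mol in electronic energy, 15.8 kcal/mol with zero-point energy; the correction is +1.3 kcal/mol.

Over 99 counted reactions of the class: a median of +1.2 kcal/mol, +0.7 kcal/mol to +1.7 kcal/mol for four in five.

Among these reactions a correction of +1.2 kcal/mol brought the electronic barrier to the one with zero-point energy, within a margin of 0.5 kcal/mol, in at least four cases in five.

14.5 kcal/mol plus 1.2 kcal/mol makes 15.7 kcal/mol; computed: 15.8 kcal/mol; the gap, 0.1 kcal/mol, lies inside the margin.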